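In `C[C:8](C)=[CH2:6].N[NH:9][CH3:5]>>C[CH:8](C)[CH3:6].N[N:9]=[CH2:5]`, the bonds to be made are C8-H5 and C6-H9, and the bonds to be broken are H5-C5 and H9-N9. Two carbon-hydrogen bonds form, a carbon-hydrogen bond breaks, a hydrogen-nitrogen bond breaks, a carbon-nitrogen single bond becomes a double bond and a carbon-carbon double bond becomes a single bond: this pattern the step shares with the other members of its class, steps that start from two molecules, all from a public data set, all recomputed at one level. Of a structure only the changing bonds, and which of them have an atom in common, decide on membership; 10 non-hydrogen atoms is the largest member's size.

What are the two molecules? One is isobutene, `[CH2:6]=[C:8](C)C`. Its C8 carries two methyl groups and a double bond to C6, and C6 is a methylene end with two hydrogens. The other is methylhydrazine, `[CH3:5][NH:9]N`. Its N9 carries H9, an amino group and the methyl carbon C5, and H5 is one of the three hydrogens on C5.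

Which hydrogen ends up where? Both hydrogens come from methylhydrazine, one from its carbon and one from its nitrogen. H5 passes from C5 to C8, and H9 passes from N9 to C6. At the saddle point C8, H5, C5, N9, H9 and C6 form a ring of six atoms.

What happens between the heavy atoms? C5-N9 rises to a double bond, and C8-C6 drops to a single bond.

What comes out? One product is isobutane, `C[CH:8](C)[CH3:6]`, in which C8 bears the former H5 and C6 is a methyl group bearing the former H9. The other is formaldehyde hydrazone, `[CH2:5]=[N:9]N`, in which C5 is a methylene end on N9.

The two barriers told here count from the separated molecules; in this class two molecules meet at the saddle point; all at B3LYP-D3(BJ)/def2-SVP in the gas phase, the geometries and harmonic frequencies too. To the electronic barrier is added the change in zero-point energy, the energy that a molecule's vibrations keep even at absolute zero. With zero-point energy the barrier of this step reads 29.8 kcal/mol, in electronic energy 32.8 kcal/mol: they differ by the correction, -3.0 kcal/mol. Counted over 51 of the class's steps, the correction has a median of -3.2 kcal/mol; the middle four fifths reach from -3.7 kcal/mol to -2.8 kcal/mol; the step told here lies inside that range. Taking 3.2 kcal/mol off the electronic barrier of each of these steps gave the one with zero-point energy to within 0.5 kcal/mol in at least four cases in five: the margin to keep. The rule's answer for this step is 29.6 kcal/mol, the calculated barrier 29.8 kcal/mol; they part by 0.2 kcal/mol: inside the margin. With the geometries unchanged, a better level, ωB97M-V/def2-TZVP, gives this step an electronic barrier of 44.5 kcal/mol.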